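Look at what sits on the reacting atoms in `CCC[C@@H:3]1[O:5][O:9][O:7][CH2:8]1>>[O+:7]([O-:9])=[CH2:8].CCC[CH:3]=[O:5]`: C3 carries a propyl group and one hydrogen, while C8 is a methylene carbon with two hydrogens. As drawn, from left to right, this step is a cycloreversion of a primary ozonide to a carbonyl oxide and a carbonyl compound. What does the reactant look like? It is a five-membered ring of C3, O5, O9, O7 and C8, with three oxygens in a row and C3 joined directly to C8. Which bonds break? Two of them: C8-C3 breaks and O9-O5 breaks, and you are left with two separate molecules. What is new in each? In `CCC[CH:3]=[O:5]`, an aldehyde, O5-C3 rises to a double bond. In `[CH2:8]=[O+:7][O-:9]`, C8-O7 rises to a double bond, O7 bears the positive formal charge and O9, now terminal, bears the negative one. Geometries from B3LYP-D3(BJ)/def2-SVP; on them electronic energies in the gas phase, barriers from the reactant at its lowest located minimum. From B3LYP-D3(BJ)/def2-SVP to B3LYP-D3(BJ)/def2-TZVP this step's barrier goes from 19.0 kcal/mol to 19.4 kcal/mol: by +0.4 kcal/mol. The class's own record, 31 steps computed alike: a median move of +0.5 kcal/mol, eight of ten from -0.2 kcal/mol to +1.3 kcal/mol: this step lies inside that span. A small median move, +0.5 kcal/mol: the allowance is what to mind; what carries over to a next step computed alike is the barrier at B3LYP-D3(BJ)/def2-SVP plus the class's median, with an allowance of 0.8 kcal/mol, as an estimate of the barrier at B3LYP-D3(BJ)/def2-TZVP: of the steps counted, eight of ten or more bear that out. If nothing is added, this step's barrier at B3LYP-D3(BJ)/def2-SVP is 0.4 kcal/mol off the one at B3LYP-D3(BJ)/def2-TZVP; the sum with the median, 19.5 kcal/mol, is 0.1 kcal/mol off, within the allowance. This step is itself among the 31 steps counted.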